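The bonds to make and break can be read from `COC(OC)[CH2:5][C:6][N:9](C)C>>COC(OC)/[CH:5]=[CH:6]\[N:9](C)C`: H5-C6 forms and H5-C5 breaks. The step drawn here, read from left to right, is a 1,2-shift of hydrogen in a singlet carbene.

On the left stands `COC([CH2:5][C:6][N:9](C)C)OC`, a neutral open-chain molecule with no ring anywhere. C6 is the carbene carbon: it has two bonds and carries no hydrogen. One of those two bonds goes to N9, the nitrogen of a dimethylamino group, and the other goes to C5. C5 is a methylene carbon, holding H5 and one further hydrogen, and its remaining substituent is a dimethyl acetal carbon. On the right stands `COC(/[CH:5]=[CH:6]\[N:9](C)C)OC`, an isomer of the left-hand molecule, also neutral and open-chain, and an enamine as drawn. The former H5 is now on C6, and C5 has one hydrogen. C5-C6, drawn single on the left, rises to a double bond. Bond count at C6: two on the left, four on the right, made up of the new bond to H5, the double bond to C5, and the bond to N9. Bond count at C5: four on both sides, with the second bond to C6 taking the place of the one to H5. The double bond is drawn Z: the acetal carbon on C5 and N9 on C6 stand on the same side of it.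

A reaction energy here is the product side's energy less the reactant side's, taken between the reactant and the product, each at its lowest located minimum; a single level serves throughout, B3LYP-D3(BJ)/def2-SVP in the gas phase, for geometries and harmonic frequencies too; the class is one in which one molecule becomes another; each species counts as an ideal gas at 1 atm, 298.15 K. The correction of this step is +2.4 kcal/mol: its reaction energy is -32.9 kcal/mol in electronic energy and -30.5 kcal/mol in free energy. The number of molecules stays the same, so translation and nearly all rotation carry over: the entropy term alone comes to +1.4 kcal/mol; zero-point energy and thermal enthalpy make up the other +1.0 kcal/mol of the correction. Leaving the class aside and counting all 14,077 computed steps in which one molecule becomes another, none larger than 26 non-hydrogen atoms, around a median of 0.0 kcal/mol, four in five of the corrections lie from -1.7 kcal/mol to +2.8 kcal/mol; for a step whose class is not counted, that gives: the electronic reaction energy as it stands, margin 2.8 kcal/mol. In this one class 117 steps are counted: median correction +1.7 kcal/mol, four fifths of them between +0.3 kcal/mol and +2.8 kcal/mol; this step lies inside that range. With the class known, add 1.7 kcal/mol to a further step's electronic reaction energy to get the one in free energy, with a margin of 1.4 kcal/mol, as far as that range reaches from the median; neither margin says how accurate a reaction energy is at this level: each measures the spread of the correction. Worked on this step, the rule by the count of molecules keeps -32.9 kcal/mol; computed: -30.5 kcal/mol; 2.4 kcal/mol apart, inside the count's margin of 2.8 kcal/mol. By the class's median, -32.9 kcal/mol plus 1.7 kcal/mol, the estimate for this step is -31.2 kcal/mol: a gap of 0.7 kcal/mol to the computed -30.5 kcal/mol, inside the class's margin of 1.4 kcal/mol; here the class's rule comes nearer.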